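How does ammonia attach itself to this carbonyl oxide, and in what sequence do its bonds change?

Good question; let us read the drawing slowly, from left to right: `FC(F)CC[C:6](CCC(F)F)=[O+:2][O-:5].[NH3:8]>>FC(F)CC[C:6](CCC(F)F)([O:2][OH:5])[NH2:8]`.

As drawn, from left to right, this step is an addition of an N-H bond across a carbonyl oxide.

On the left, C6 is the reacting carbon. It carries two identical chains, and each chain runs through two methylene groups to a carbon bearing two fluorine atoms, so no carbon next to C6 holds a fluorine. C6 is double-bonded to O2, O2 carries the formal positive charge, and O5, bonded to O2, carries the formal negative charge. The partner is ammonia, with N8 as its nitrogen and H8 as the hydrogen that ends up on O5.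

Now look at the right side. C6 has four neighbours there: O2, N8 and the two chains. O2 stays bonded to O5, O5 carries the former H8, N8 keeps its other two hydrogens, and both formal charges are gone. Two bonds form and one breaks: C6-N8 forms, O5-H8 forms and N8-H8 breaks. In the drawing, C6-O2 drops to a single bond.

What the drawing leaves open is how these changes are spaced and where the top of the climb lies among them. For that we turn to the calculation.

A word on the numbers comes next. What follows is electronic energy at B3LYP-D3(BJ)/def2-SVP in the gas phase, with each barrier counted from the complex of the two partners, wherever nothing else is named. Bond orders are Wiberg bond orders in the IAO basis.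

Start with the four atoms C6, N8, O5 and H8, and read their distances. 4% into the stretch of the path in which the bonds change, the electronic energy at B3LYP-D3(BJ)/def2-SVP in the gas phase stands at 2.6 kcal/mol above the complex of the two partners; C6-N8 is 2.34 Å long (bond order 0.15), O5-H8 is 2.09 Å long (0.05), N8-H8 is 1.03 Å long (0.87).

The path runs in one stage.

Where does the transition state for N8 and H8 lie? 40% of the stretch of the path in which the bonds change lies before the transition state.

How high is that saddle point for C6, N8, O5 and H8? It stands at a barrier of 4.9 kcal/mol at B3LYP-D3(BJ)/def2-SVP in the gas phase, in electronic energy, above the complex of the two partners, and a further calculation gives a barrier of 6.2 kcal/mol at ωB97M-V/def2-TZVP//B3LYP-D3(BJ)/def2-SVP in the gas phase, in electronic energy, above the complex of the two partners.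

Which has come further there, C6-N8 or O5-H8? At the transition state, C6-N8 is further along than O5-H8.

Do C6-N8, O5-H8 and N8-H8 change together or one after the other? Along the path C6-N8 changes before O5-H8, and along the path N8-H8 lags behind C6-N8. Along the path O5-H8 and N8-H8 change together.

Now look at H8, bonded in the drawing to N8 on the left and to O5 on the right, and at its two bonds. 75% into the stretch of the path in which the bonds change, the electronic energy at B3LYP-D3(BJ)/def2-SVP in the gas phase stands at 5.0 kcal/mol below the complex of the two partners; C6-N8 is 1.66 Å long (bond order 0.81), O5-H8 is 1.32 Å long (0.44), N8-H8 is 1.29 Å long (0.47).

At 75% of that stretch the path is not yet at its end: the energy there lies 24.5 kcal/mol above the minimum at the product end of the path. For the whole step, the calculation gives a -29.5 kcal/mol reaction energy at B3LYP-D3(BJ)/def2-SVP in the gas phase, in electronic energy, between the minima at the two ends of the path.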